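Two bonds have to be made in the step `CC(=O)O[C:2]([CH:1]=[CH2:7])=[CH2:8].c1cc(C[CH:3]=[O:5])co1>>CC(=O)O[C:2]1=[CH:1][CH2:7][C@@H:3](Cc2ccoc2)[O:5][CH2:8]1`: C7-C3 and C8-O5. C3 is the aldehyde carbon of `[O:5]=[CH:3]Cc1ccoc1` and O5 is its oxygen, and the carbon-oxygen double bond C3-O5 drops to a single bond in the same step. C7 and C8 are the two methylene ends of the diene `[CH2:7]=[CH:1][C:2](=[CH2:8])OC(C)=O`, where C7 is joined to C1 and C8 to C2. C7-C1 and C2-C8 each drop to a single bond, and C1-C2 rises to a double bond. The acetate group stays on C2, and the furan ring, attached through a methylene group to C3, keeps all its drawn bonds. The product `CC(=O)O[C:2]1=[CH:1][CH2:7][C@@H:3](Cc2ccoc2)[O:5][CH2:8]1` holds a six-membered ring of C1, C2, C8, O5, C3 and C7, with the double bond C1-C2 inside it. The step drawn here, read from left to right, is a hetero-Diels-Alder reaction of a diene with a heterodienophile.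

Optimisation at B3LYP-D3(BJ)/def2-SVP supplies the saddle point and the minima on both sides. At that saddle point the reacting atoms form a ring of six atoms, and its shape is endo. Every other level in this account is a single point on those geometries. How high does the barrier of this step stand at the level of the geometry? How far from that figure does each of the other levels lie, and in which direction? What reaction energy does each level give? Energies are given in electronic energy at B3LYP-D3(BJ)/def2-SVP in the gas phase and a barrier is counted from the separated molecules, unless something else is named.

The levels are taken by name, one functional after another, and there are five of them besides the level of the geometry. Opening the sequence, with B3LYP-D3(BJ)/def2-SVP as the reference, B3LYP/6-31G(d)//B3LYP-D3(BJ)/def2-SVP gives a barrier, counted from the separated molecules, that is 9.1 kcal/mol higher, in electronic energy in the gas phase. Next in line, with B3LYP-D3(BJ)/def2-SVP as the reference, B3LYP/def2-SVP//B3LYP-D3(BJ)/def2-SVP gives a barrier, counted from the separated molecules, that is 10.4 kcal/mol higher, in electronic energy in the gas phase. A new functional name enters with the third level: with B3LYP-D3(BJ)/def2-SVP as the reference, M06-2X/def2-TZVP//B3LYP-D3(BJ)/def2-SVP gives a barrier, counted from the separated molecules, that is 6.5 kcal/mol higher, in electronic energy in the gas phase. The fourth level brings another name, and with B3LYP-D3(BJ)/def2-SVP as the reference, ωB97M-V/def2-TZVP//B3LYP-D3(BJ)/def2-SVP gives a barrier, counted from the separated molecules, that is 6.3 kcal/mol higher, in electronic energy in the gas phase. For the fifth and final level, with B3LYP-D3(BJ)/def2-SVP as the reference, ωB97X-D/def2-TZVP//B3LYP-D3(BJ)/def2-SVP gives a barrier, counted from the separated molecules, that is 7.4 kcal/mol higher, in electronic energy in the gas phase.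

How high, then, does each barrier stand? Keeping the structures of the saddle point and of the minima on both sides as B3LYP-D3(BJ)/def2-SVP gave them, the barrier in electronic energy above the separated molecules in the gas phase is 17.6 kcal/mol at B3LYP-D3(BJ)/def2-SVP, 26.7 kcal/mol at B3LYP/6-31G(d), 28.0 kcal/mol at B3LYP/def2-SVP, 24.1 kcal/mol at M06-2X/def2-TZVP, 23.9 kcal/mol at ωB97M-V/def2-TZVP and 25.0 kcal/mol at ωB97X-D/def2-TZVP.

The reaction energies of the step come in the same order of levels, beginning with the level of the geometry. The calculation arrives at a reaction energy that comes to -28.2 kcal/mol between the separate, relaxed molecules of the two sides, in electronic energy at B3LYP-D3(BJ)/def2-SVP in the gas phase. The first single point supplies a reaction energy that comes to -19.9 kcal/mol between the separate, relaxed molecules of the two sides, in electronic energy at B3LYP/6-31G(d)//B3LYP-D3(BJ)/def2-SVP in the gas phase. The second supplies a reaction energy that comes to -19.5 kcal/mol between the separate, relaxed molecules of the two sides, in electronic energy at B3LYP/def2-SVP//B3LYP-D3(BJ)/def2-SVP in the gas phase. The third yields a reaction energy that comes to -28.9 kcal/mol between the separate, relaxed molecules of the two sides, in electronic energy at M06-2X/def2-TZVP//B3LYP-D3(BJ)/def2-SVP in the gas phase. The fourth yields a reaction energy that comes to -28.8 kcal/mol between the separate, relaxed molecules of the two sides, in electronic energy at ωB97M-V/def2-TZVP//B3LYP-D3(BJ)/def2-SVP in the gas phase. The fifth closes the series with a reaction energy that comes to -27.5 kcal/mol between the separate, relaxed molecules of the two sides, in electronic energy at ωB97X-D/def2-TZVP//B3LYP-D3(BJ)/def2-SVP in the gas phase.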